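The case opens with the drawing of one member, `COC(=O)[CH:9]=[N+:2]=[N-:3].Fc1ccccc1C[C:5]#[CH:4]>>COC(=O)[C@H:9]1[N:2]=[N:3][CH:4]=[C:5]1Cc1ccccc1F`. C9 of the diazo partner carries the ester group and one hydrogen, and it is bonded to N2, with N3 at the end of the chain. In the alkyne, C4 is the terminal carbon and bears one hydrogen, while C5 bears a methylene group, and that methylene carries the 2-fluorophenyl ring. All eight members share this frame. Two bonds form, C9-C5 and N3-C4, and the reacting atoms C9, N2, N3, C4 and C5 make a ring of five atoms at the transition state. In the product as drawn, C9-N2 drops to a single bond, and C5-C4, drawn as a triple bond in the alkyne, stands as a double bond in the ring.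

The diazo partner, `COC(=O)[CH:9]=[N+:2]=[N-:3]`, is common to the whole series. C9, N2, N3 and C4 carry the same substituents throughout. What differs is the group on the methylene, one atom removed from C5. In `C#CCCCC` that group is propyl, a saturated chain, and this propyl member stands apart from the other seven, each of which has a benzene ring on the methylene. Those seven divide by the place of the halogen. The 2-fluorophenyl and 2-chlorophenyl members have it on a ring carbon adjacent to the one bonded to the methylene. The 3-fluorophenyl member has it one ring carbon beyond that position. The 4-fluorophenyl, 4-chlorophenyl and 4-bromophenyl members have it on the ring carbon opposite the methylene. In `C#CCc1c(F)c(F)c(F)c(F)c1F`, the pentafluorophenyl member, fluorine occupies all five ring carbons that are free of the methylene.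

Does a group at this remove from the reacting atoms register in the barrier at all? What does the reaction energy do from member to member? And how do the two forming bonds stand at the transition state?

The setting, unless another is named: electronic energy, ωB97M-V/def2-TZVP//B3LYP-D3(BJ)/def2-SVP, the gas phase, with a barrier measured from the complex of the two partners. The comparison of an aryl group with the saturated chain comes in the opening pair, where the barrier in electronic energy above the complex of the two partners at ωB97M-V/def2-TZVP//B3LYP-D3(BJ)/def2-SVP in the gas phase for the 2-fluorophenyl member, 26.0 kcal/mol, and that for the propyl member, 25.6 kcal/mol, are about the same. Next, a ring with one chlorine is set beside the ring with five fluorines: the barrier in electronic energy above the complex of the two partners at ωB97M-V/def2-TZVP//B3LYP-D3(BJ)/def2-SVP in the gas phase for the 4-chlorophenyl member, 25.8 kcal/mol, and that for the pentafluorophenyl member, 26.6 kcal/mol, are about the same. Two rings that differ in the halogen on the carbon opposite the methylene make the following pair, and here the barrier in electronic energy above the complex of the two partners at ωB97M-V/def2-TZVP//B3LYP-D3(BJ)/def2-SVP in the gas phase for the 4-fluorophenyl member, 25.8 kcal/mol, and that for the 4-bromophenyl member, 26.0 kcal/mol, are about the same. The remaining pair differs in both the halogen and its place on the ring: the barrier in electronic energy above the complex of the two partners at ωB97M-V/def2-TZVP//B3LYP-D3(BJ)/def2-SVP in the gas phase for the 3-fluorophenyl member, 25.8 kcal/mol, and that for the 2-chlorophenyl member, 24.9 kcal/mol, are about the same. Across all eight members the calculation arrives at a range of 1.7 kcal/mol between the lowest and the highest value of the barrier in electronic energy above the complex of the two partners at ωB97M-V/def2-TZVP//B3LYP-D3(BJ)/def2-SVP in the gas phase in the series.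

Now the reaction energies, arranged by the drawn groups. With fluorine adjacent to the ring carbon that bears the methylene, the calculation places a reaction energy for the 2-fluorophenyl member of -41.9 kcal/mol in electronic energy between the minima at the two ends of the path at ωB97M-V/def2-TZVP//B3LYP-D3(BJ)/def2-SVP in the gas phase. Chlorine in that position gives a reaction energy for the 2-chlorophenyl member of -43.0 kcal/mol in electronic energy between the minima at the two ends of the path at ωB97M-V/def2-TZVP//B3LYP-D3(BJ)/def2-SVP in the gas phase. Among the rings with the halogen opposite the methylene, fluorine comes to a reaction energy for the 4-fluorophenyl member of -41.5 kcal/mol in electronic energy between the minima at the two ends of the path at ωB97M-V/def2-TZVP//B3LYP-D3(BJ)/def2-SVP in the gas phase. Chlorine there stands at a reaction energy for the 4-chlorophenyl member of -42.1 kcal/mol in electronic energy between the minima at the two ends of the path at ωB97M-V/def2-TZVP//B3LYP-D3(BJ)/def2-SVP in the gas phase. Bromine there stands at a reaction energy for the 4-bromophenyl member of -41.9 kcal/mol in electronic energy between the minima at the two ends of the path at ωB97M-V/def2-TZVP//B3LYP-D3(BJ)/def2-SVP in the gas phase. The remaining ring with one fluorine gives a reaction energy for the 3-fluorophenyl member of -41.4 kcal/mol in electronic energy between the minima at the two ends of the path at ωB97M-V/def2-TZVP//B3LYP-D3(BJ)/def2-SVP in the gas phase. The ring with five fluorines gives a reaction energy for the pentafluorophenyl member of -42.6 kcal/mol in electronic energy between the minima at the two ends of the path at ωB97M-V/def2-TZVP//B3LYP-D3(BJ)/def2-SVP in the gas phase. The saturated chain gives a reaction energy for the propyl member of -41.9 kcal/mol in electronic energy between the minima at the two ends of the path at ωB97M-V/def2-TZVP//B3LYP-D3(BJ)/def2-SVP in the gas phase.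

How far have the two forming bonds come at the saddle point? Bond orders are Wiberg bond orders in the IAO basis, at B3LYP-D3(BJ)/def2-SVP. The transition state is early in all eight members. On average the two forming bonds stand at 29% of their change in bond order at the transition state of the 2-fluorophenyl member, and on average the two forming bonds stand at 30% of their change in bond order at the transition state of the pentafluorophenyl member.

What do the distances look like? The optimised structure with the 2-fluorophenyl ring has C9-C5 at 2.24 Å and N3-C4 at 2.21 Å at the transition state of the 2-fluorophenyl member. The saturated chain brings C9-C5 at 2.28 Å and N3-C4 at 2.18 Å at the transition state of the propyl member. At the transition state of the propyl member, C9-C5 and N3-C4 are about equally far along. The saddle point with five fluorines shows C9-C5 at 2.31 Å and N3-C4 at 2.15 Å at the transition state of the pentafluorophenyl member. C9-C5 and N3-C4 are about equally far along at the transition state of the pentafluorophenyl member.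

How evenly do the two bonds change in these three members? The calculation assigns a synchronicity of 0.95 at the transition state of the 2-fluorophenyl member, a synchronicity of 0.99 at the transition state of the propyl member and a synchronicity of 0.99 at the transition state of the pentafluorophenyl member.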